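`Fc1ccccc1[C@H:5]1[CH2:3][C@H:6]2[CH:1]=[CH:2][C@@H:7]1[CH:11]=[CH:8]2`

An ortho-fluorophenyl group and a hydrogen sit on C5, its neighbour C3 is a methylene carbon, and the bridgehead carbons C6 and C7, next to C3 and C5 respectively, carry one hydrogen each. The step is drawn as `Fc1ccccc1[C@H:5]1[CH2:3][C@H:6]2[CH:1]=[CH:2][C@@H:7]1[CH:11]=[CH:8]2>>Fc1ccccc1[CH:5]=[CH2:3].[cH:6]1[cH:1][cH:2][cH:7][cH:11][cH:8]1`. The step drawn here, read from left to right, is a retro-Diels-Alder loss of an alkene from a bicyclooctadiene to an arene.

How is the reactant built? In `Fc1ccccc1[C@H:5]1[CH2:3][C@H:6]2[CH:1]=[CH:2][C@@H:7]1[CH:11]=[CH:8]2`, three bridges link C6 and C7. One runs through C1 and C2, which share a drawn double bond. One runs through C11 and C8, which also share a drawn double bond. The third runs through C3 and C5, with single bonds throughout.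

What stands on the product side? Two separate molecules stand there. One is ortho-fluorostyrene, `[CH2:3]=[CH:5]c1ccccc1F`, with the aryl group on C5 and C3 as its terminal methylene carbon. The other is benzene, `[cH:6]1[cH:1][cH:2][cH:7][cH:11][cH:8]1`, built from C6, C7 and the carbons of the two alkene bridges.

Which bonds are gone? Two bonds break, C6-C3 and C7-C5, and each of them joins a bridgehead carbon to the saturated bridge.

Which bonds are new? No bond joins two atoms that were unbonded in the reactant. C5-C3 rises to a double bond. C6-C1, C6-C8, C2-C7 and C7-C11, drawn single in the reactant, gain double-bond character as ring bonds of benzene. C1-C2 and C11-C8, drawn double in the reactant, become ring bonds of benzene as well.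

A reaction energy is the difference between the separate, relaxed molecules of the two sides; the comparison is of electronic energies in the gas phase; both levels are run on one set of geometries, from B3LYP-D3(BJ)/def2-SVP. For this step the calculation gives a reaction energy of -8.1 kcal/mol at B3LYP-D3(BJ)/def2-SVP and of -14.1 kcal/mol at B3LYP-D3(BJ)/def2-TZVP: a shift of -6.0 kcal/mol. In this class, with 149 steps counted, the shift has its median at -6.1 kcal/mol; -6.6 kcal/mol to -5.8 kcal/mol holds eight of ten; among those counted, this step lies inside that span. Given a further step of the class, the estimate of the reaction energy at B3LYP-D3(BJ)/def2-TZVP is the value at B3LYP-D3(BJ)/def2-SVP less 6.1 kcal/mol, allowing 0.5 kcal/mol (how far that span reaches from its median); it is the shift's spread that the margin measures: how near either level comes to the true value is another matter. On this step: -8.1 kcal/mol less 6.1 kcal/mol gives -14.2 kcal/mol; the calculation at B3LYP-D3(BJ)/def2-TZVP has -14.1 kcal/mol, a gap of 0.1 kcal/mol, inside the margin. With the geometries unchanged, a better level, ωB97M-V/def2-TZVP, gives this step a reaction energy of -2.5 kcal/mol.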